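`C[Si](C)(C)[C@@:8]1(C)[CH2:4][C:6](=O)[O:1]1`

Start at C8 in `C[Si](C)(C)[C@@:8]1(C)[CH2:4][C:6](=O)[O:1]1>>C[Si](C)(C)[C:8](C)=[O:1].O=[C:6]=[CH2:4]`: it carries a trimethylsilyl group and a methyl group, and its other two bonds run to the ring oxygen O1 and to the methylene carbon C4. As drawn, from left to right, this step is a [2+2] cycloreversion of a beta-lactone to a ketene and a carbonyl compound. What is the molecule on the left? The reactant `C[C@:8]1([Si](C)(C)C)[CH2:4][C:6](=O)[O:1]1` holds a four-membered ring. Round that ring you meet O1, C6, C4 and C8, and C6 is the lactone's carbonyl carbon, with its carbonyl oxygen outside the ring. C8 bears four different groups, and the drawing fixes its configuration. What do you find on the right? You find two molecules. One is `C[C:8](=[O:1])[Si](C)(C)C`, in which C8 is a carbonyl carbon double-bonded to O1 and bearing the methyl and trimethylsilyl groups. The other is the ketene `[CH2:4]=[C:6]=O`, with the methylene end C4 double-bonded to C6 and C6 double-bonded to its oxygen. Which bonds are gone? C4-C8 breaks, and O1-C6 breaks. And what is new on the product side? C4-C6 rises to a double bond, and C8-O1 rises to a double bond. One set of geometries, optimised at B3LYP-D3(BJ)/def2-SVP, serves both levels; each reaction energy is taken between the separate, relaxed molecules of the two sides; the energies are electronic, in the gas phase. From B3LYP/def2-SVP to B3LYP-D3(BJ)/def2-SVP this step's reaction energy goes from 26.4 kcal/mol to 32.7 kcal/mol; that is a shift of +6.3 kcal/mol. Over 167 counted steps of this class, shifts run from +3.8 kcal/mol to +6.6 kcal/mol in eight cases of ten, with a median of +5.4 kcal/mol; among those counted, this step lies inside that span. With a further step of this class in hand, the class's rule gives that step's reaction energy at B3LYP-D3(BJ)/def2-SVP as the one at B3LYP/def2-SVP plus 5.4 kcal/mol, give or take 1.6 kcal/mol, that span's farthest reach from its median; that margin is on the change of level alone. For this step the rule yields 26.4 kcal/mol plus 5.4 kcal/mol, that is 31.8 kcal/mol; the value computed at B3LYP-D3(BJ)/def2-SVP is 32.7 kcal/mol, a gap of 0.9 kcal/mol, inside the margin.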